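Start with the drawn structures. The diene `[CH2:2]=[CH:6]/[CH:4]=[CH:3]/OC` carries a methoxy group on C3, while its other end, C2, is a plain methylene. The partner `C[N:7]=[O:1]` is a nitroso compound with a methyl group on N7 and nothing on O1. In the product `CO[C@H:3]1[CH:4]=[CH:6][CH2:2][N:7](C)[O:1]1` the new bonds C2-N7 and C3-O1 close a six-membered ring, C3 now bears two oxygens, and the ring keeps one double bond, between C4 and C6. The reacting atoms form a ring of six atoms at the transition state, in the exo shape.

The forecaster reasoned that the methoxy group should push up the filled frontier orbital of the diene and make its interaction with the empty orbital of the nitroso group strong. It reasoned that the nitroso pi bond is weak and the partner small, so the climb should be an easy one. For the energy of reaction, the forecaster argued that two sigma bonds replace two pi bonds, but that the nitrogen-oxygen single bond left behind would be weak and that the methoxy group would give up its conjugation with the diene. A clear but limited release of energy was expected.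

A word on conventions: unless something else is named, an energy here is an electronic energy at ωB97M-V/def2-TZVP on geometries from B3LYP-D3(BJ)/def2-SVP in the gas phase, and a barrier is counted from the separated molecules. For the height of the saddle point the calculation finds a 19.7 kcal/mol barrier in electronic energy above the separated molecules at ωB97M-V/def2-TZVP//B3LYP-D3(BJ)/def2-SVP in the gas phase. The blind forecast of 9.0 kcal/mol for the barrier in electronic energy above the separated molecules at ωB97M-V/def2-TZVP//B3LYP-D3(BJ)/def2-SVP in the gas phase was 10.7 kcal/mol too low. Across the whole step there is a reaction energy in electronic energy between the separate, relaxed molecules of the two sides at ωB97M-V/def2-TZVP//B3LYP-D3(BJ)/def2-SVP in the gas phase that comes to -37.1 kcal/mol. On that side, the blind forecast of -28.0 kcal/mol for the reaction energy in electronic energy between the separate, relaxed molecules of the two sides at ωB97M-V/def2-TZVP//B3LYP-D3(BJ)/def2-SVP in the gas phase was 9.1 kcal/mol too high.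

That first barrier is only one way to quote this saddle point. With vibrations counted at their lowest level, the same point has a 22.0 kcal/mol barrier in electronic energy with zero-point energy above the separated molecules at ωB97M-V/def2-TZVP//B3LYP-D3(BJ)/def2-SVP in the gas phase. Thermal terms lead to a 20.9 kcal/mol barrier in enthalpy above the separated molecules at ωB97M-V/def2-TZVP//B3LYP-D3(BJ)/def2-SVP in the gas phase. The free energy of activation is the gap in free energy between the transition state and the starting molecules, the quantity that enters a rate constant. In its simplest form it appears as a 34.8 kcal/mol barrier in free energy (harmonic, 1 atm) above the separated molecules at ωB97M-V/def2-TZVP//B3LYP-D3(BJ)/def2-SVP in the gas phase. As a shift, going from electronic energy to free energy (harmonic, 1 atm) at B3LYP-D3(BJ)/def2-SVP in the gas phase raises the barrier, counted from the separated molecules, by 15.0 kcal/mol. Treating the soft vibrations with more care yields a 35.1 kcal/mol barrier in free energy (low modes after Grimme, 1 atm) above the separated molecules at ωB97M-V/def2-TZVP//B3LYP-D3(BJ)/def2-SVP in the gas phase.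

Next, the method, with the geometries untouched: keeping the structures of the saddle point and of the minima on both sides as B3LYP-D3(BJ)/def2-SVP gave them, the barrier in electronic energy above the separated molecules in the gas phase is 9.9 kcal/mol at B3LYP-D3(BJ)/def2-SVP, 19.4 kcal/mol at M06-2X/def2-TZVP, 9.4 kcal/mol at PBE0-D3(BJ)/def2-SVP and 19.7 kcal/mol at ωB97M-V/def2-TZVP. Seen from the geometry's own method, in electronic energy in the gas phase, the change from B3LYP-D3(BJ)/def2-SVP to M06-2X/def2-TZVP//B3LYP-D3(BJ)/def2-SVP raises the barrier, counted from the separated molecules, by 9.5 kcal/mol. For the other functional, in electronic energy in the gas phase, the change from B3LYP-D3(BJ)/def2-SVP to PBE0-D3(BJ)/def2-SVP//B3LYP-D3(BJ)/def2-SVP moves the barrier, counted from the separated molecules, by 0.5 kcal/mol, which counts as about the same.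

Last comes the standard state, where the calculation arrives at a 33.2 kcal/mol barrier in free energy (low modes after Grimme, 1 M) above the separated molecules at ωB97M-V/def2-TZVP//B3LYP-D3(BJ)/def2-SVP in the gas phase.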